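`CO[C@]1(C)C[C@H:8]2[CH:1]=[CH:6][C@@H:7]1[N:9]=[N:5]2`

We start with what sits on the bicyclic frame as drawn. The nitrogens N5 and N9 form a double-bonded bridge between the ring carbons C8 and C7. C7 stands beside the carbon that carries the methoxy and the methyl group, while C8 stands beside a methylene. The alkene carbons complete the frame, with C6 joined to C7 and C1 joined to C8. We write the step out in full: `CO[C@]1(C)C[C@H:8]2[CH:1]=[CH:6][C@@H:7]1[N:9]=[N:5]2>>CO[C@]1(C)C[CH:8]=[CH:1][CH:6]=[CH:7]1.[N:5]#[N:9]`. The step drawn here, read from left to right, is a retro-Diels-Alder loss of dinitrogen from the bridged adduct of an azine and an alkene or allene. Across the arrow, C8-N5 and N9-C7 break, and the two nitrogens leave as dinitrogen. C8-C1 and C7-C6 rise to double bonds, and C6-C1 drops to a single bond.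

How high should the climb be? From the structures one would expect the methoxy and methyl groups to matter little for the barrier. The methylene should be a spectator too. The forecaster reasoned that the alkene bridge would delocalize the developing partial-bond character at C7 and C8. It reasoned that this would bring the barrier below what a saturated bicyclic azo compound needs. And where should the step end? The forecaster argued that the new nitrogen-nitrogen triple bond would be a thermodynamic sink. The diene should also gain conjugation. Two carbon-nitrogen single bonds should be the only price.

Now we want numbers on the board, and a convention for them: energies are given in electronic energy at ωB97M-V/def2-TZVP//B3LYP-D3(BJ)/def2-SVP in the gas phase and a barrier is counted from the reactant at its lowest located minimum, unless something else is named. For the climb to the saddle point, the calculation finds a barrier that comes to 9.6 kcal/mol above the reactant at its lowest located minimum, in electronic energy at ωB97M-V/def2-TZVP//B3LYP-D3(BJ)/def2-SVP in the gas phase. The blind forecast of 24.0 kcal/mol for the barrier in electronic energy above the reactant at its lowest located minimum at ωB97M-V/def2-TZVP//B3LYP-D3(BJ)/def2-SVP in the gas phase lies 14.4 kcal/mol over the calculated value.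

Where do we start the count? We can also start it at the minimum that the path itself reaches on the reactant side, and there we have a barrier that comes to 9.6 kcal/mol above the minimum at the reactant end of the path, in electronic energy at ωB97M-V/def2-TZVP//B3LYP-D3(BJ)/def2-SVP in the gas phase.

Next we keep the structures and change the method. One set of structures, the saddle point and the minima on both sides as optimised at B3LYP-D3(BJ)/def2-SVP, gives a barrier in electronic energy above the reactant at its lowest located minimum in the gas phase of 6.3 kcal/mol at B3LYP-D3(BJ)/def2-SVP, 9.0 kcal/mol at M06-2X/6-31G(d), 8.9 kcal/mol at PBE0-D3(BJ)/def2-TZVP, 11.2 kcal/mol at ωB97X-D/def2-SVP and 9.6 kcal/mol at ωB97M-V/def2-TZVP. Now we set each level beside the one that made the geometries. Our first comparison is this: from B3LYP-D3(BJ)/def2-SVP to M06-2X/6-31G(d)//B3LYP-D3(BJ)/def2-SVP the barrier, counted from the reactant at its lowest located minimum, rises by 2.7 kcal/mol; both barriers are in electronic energy in the gas phase. Beside it stands a second: from B3LYP-D3(BJ)/def2-SVP to PBE0-D3(BJ)/def2-TZVP//B3LYP-D3(BJ)/def2-SVP the barrier, counted from the reactant at its lowest located minimum, rises by 2.6 kcal/mol; both barriers are in electronic energy in the gas phase. A third completes the set: from B3LYP-D3(BJ)/def2-SVP to ωB97X-D/def2-SVP//B3LYP-D3(BJ)/def2-SVP the barrier, counted from the reactant at its lowest located minimum, rises by 4.9 kcal/mol; both barriers are in electronic energy in the gas phase.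

That leaves the question of where the step leads. The two ends of the path give a -39.2 kcal/mol reaction energy between the minima at the two ends of the path, in electronic energy at ωB97M-V/def2-TZVP//B3LYP-D3(BJ)/def2-SVP in the gas phase. The same ends also give a -37.0 kcal/mol reaction energy between the minima at the two ends of the path, in electronic energy at B3LYP-D3(BJ)/def2-SVP in the gas phase. The separate molecules give a -39.5 kcal/mol reaction energy between the separate, relaxed molecules of the two sides, in electronic energy at ωB97M-V/def2-TZVP//B3LYP-D3(BJ)/def2-SVP in the gas phase. The blind forecast of -52.0 kcal/mol for the reaction energy in electronic energy between the separate, relaxed molecules of the two sides at ωB97M-V/def2-TZVP//B3LYP-D3(BJ)/def2-SVP in the gas phase lies 12.5 kcal/mol under the calculated value.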